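`FC(F)(F)[C@H:8]1[CH:5]=[N:6][CH2:4]1`

Read the bond that has to be broken, C8-C4, off the step as drawn: `FC(F)(F)[C@H:8]1[CH:5]=[N:6][CH2:4]1>>FC(F)(F)/[CH:8]=[CH:5]/[N:6]=[CH2:4]`. As drawn, from left to right, this step is a four-electron ring opening of a 1-azetine. And the bonds that have to be made? No pair of atoms that is unbonded on the left needs a new connection on the right, as you can check by going through the labels. What do you have on the left? The reactant, `FC(F)(F)[C@H:8]1[CH:5]=[N:6][CH2:4]1`, is a four-membered ring of three carbons and one nitrogen, and going round it you meet C8, C5, N6 and C4. The ring holds one double bond, between C5 and N6. C5 carries one hydrogen, N6 carries none, and C4 is a methylene carbon with two hydrogens. What sits at the reacting atoms beyond hydrogen? One group: the trifluoromethyl group on C8, which also bears one hydrogen and is a stereocentre as drawn. No formal charge appears on either side of the arrow. Now go through the changes one bond at a time. C8-C4 breaks. C8-C5 rises to a double bond. N6-C4 rises to a double bond. C5-N6 drops to a single bond. Does any hydrogen change its carbon? None does, and the trifluoromethyl group stays on C8. What is new in the product, `[CH2:4]=[N:6]/[CH:5]=[CH:8]/C(F)(F)F`? It has no ring: it is an open chain with a methylene end at C4, and C8 is no longer a stereocentre. The C8-C5 double bond is drawn trans, with the trifluoromethyl group on C8 opposite N6 on C5. In this class one molecule passes through the saddle point; level, geometries and harmonic frequencies: B3LYP-D3(BJ)/def2-SVP, gas phase; both barriers count from the reactant at its lowest located minimum. Zero-point energy is what a molecule's vibrations keep at absolute zero; a barrier takes in its change from starting point to saddle point. This reaction's barrier: 34.3 kcal/mol in electronic energy, 32.5 kcal/mol with zero-point energy; the correction is -1.8 kcal/mol. Four in five of 329 counted reactions of the class show a correction from -2.1 kcal/mol to -1.5 kcal/mol, median -1.8 kcal/mol. For a further reaction of the class: its electronic barrier less 1.8 kcal/mol, margin 0.3 kcal/mol: enough in at least four of five counted reactions. For this reaction the median correction gives 32.5 kcal/mol, the computed barrier 32.5 kcal/mol: a gap of 0.0 kcal/mol, inside the margin.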